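I look at the drawing first: `C[CH:6]=[N+:4]=[N-:3].c1ccc(CC[C:9]#[CH:1])cc1>>C[C@H:6]1[N:4]=[N:3][C:9](CCc2ccccc2)=[CH:1]1`. On the left, C6 carries a methyl group and a hydrogen, and it is bonded to N4. N4 holds the formal plus charge, and N3 at the end of the chain holds the formal minus charge. In the other molecule, C1 is the terminal alkyne carbon with its hydrogen. C9 is the inner alkyne carbon, and a two-carbon chain joins it to a phenyl ring. So the methyl group sits on one reacting carbon, and the chain with the phenyl ring sits on the other.

Now I read across the arrow. Two bonds must form: C6-C1 and N3-C9. C6-N4 drops to a single bond. C1-C9 is drawn triple on the left and double on the right. The product has a five-membered ring, made up of C6, N4, N3, C9 and C1.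

As drawn, from left to right, this step is a 1,3-dipolar cycloaddition of a diazo compound to an alkyne.

At the saddle point the reacting atoms form a ring of five atoms. I pin down where that structure comes from. The saddle point and the minima on both sides were optimised at B3LYP-D3(BJ)/def2-SVP. Every other level here is a single point on those geometries. Two questions stay open. How high is the barrier at each level? What does each change of level do to it?

Before I touch an energy, I fix the convention: unless the sentence names something else, read every energy as electronic energy at B3LYP-D3(BJ)/def2-SVP in the gas phase and every barrier as measured from the separated molecules.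

I start with the changes of level. Two of the other levels share one basis set, and the remaining two share another. I take the first pair now. For its opening member, in electronic energy in the gas phase, the change from B3LYP-D3(BJ)/def2-SVP to B3LYP/6-31G(d)//B3LYP-D3(BJ)/def2-SVP raises the barrier, counted from the separated molecules, by 7.1 kcal/mol. For its partner, in electronic energy in the gas phase, the change from B3LYP-D3(BJ)/def2-SVP to M06-2X/6-31G(d)//B3LYP-D3(BJ)/def2-SVP raises the barrier, counted from the separated molecules, by 1.8 kcal/mol. I move on to the second pair. Here I begin with this: in electronic energy in the gas phase, the change from B3LYP-D3(BJ)/def2-SVP to ωB97M-V/def2-TZVP//B3LYP-D3(BJ)/def2-SVP raises the barrier, counted from the separated molecules, by 3.4 kcal/mol. I finish the pair with this: in electronic energy in the gas phase, the change from B3LYP-D3(BJ)/def2-SVP to ωB97X-D/def2-TZVP//B3LYP-D3(BJ)/def2-SVP raises the barrier, counted from the separated molecules, by 6.0 kcal/mol.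

Now I write down the heights themselves, in that same order, with the geometry's own level in front: one set of structures, the saddle point and the minima on both sides as optimised at B3LYP-D3(BJ)/def2-SVP, gives a barrier in electronic energy above the separated molecules in the gas phase of 10.7 kcal/mol at B3LYP-D3(BJ)/def2-SVP, 17.8 kcal/mol at B3LYP/6-31G(d), 12.5 kcal/mol at M06-2X/6-31G(d), 14.1 kcal/mol at ωB97M-V/def2-TZVP and 16.7 kcal/mol at ωB97X-D/def2-TZVP.

The two ends of the step come last. I begin with a -56.5 kcal/mol reaction energy in electronic energy between the separate, relaxed molecules of the two sides at B3LYP-D3(BJ)/def2-SVP in the gas phase. Next I note a -55.5 kcal/mol reaction energy in electronic energy between the separate, relaxed molecules of the two sides at B3LYP/6-31G(d)//B3LYP-D3(BJ)/def2-SVP in the gas phase. Beside it stands a -62.2 kcal/mol reaction energy in electronic energy between the separate, relaxed molecules of the two sides at M06-2X/6-31G(d)//B3LYP-D3(BJ)/def2-SVP in the gas phase. Then comes a -59.6 kcal/mol reaction energy in electronic energy between the separate, relaxed molecules of the two sides at ωB97M-V/def2-TZVP//B3LYP-D3(BJ)/def2-SVP in the gas phase. I close with a -58.2 kcal/mol reaction energy in electronic energy between the separate, relaxed molecules of the two sides at ωB97X-D/def2-TZVP//B3LYP-D3(BJ)/def2-SVP in the gas phase.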